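The bonds to be made and broken stand in the drawn reaction `C[NH:7][NH:4][CH:6](C)[CH2:3]C>>C/[N:7]=[NH+:4]/[CH-:6]C.C[CH3:3]`: C3-H7 forms, C6-C3 breaks and N7-H7 breaks. This step is classed by the bonds that change in it: a carbon-hydrogen bond forms, a carbon-carbon bond breaks, a hydrogen-nitrogen bond breaks and a nitrogen-nitrogen single bond becomes a double bond; the other members are steps that start from one molecule, taken from a public data set and computed anew, that share this pattern. For the class it counts which bonds change and which of them share an atom, nothing else in the molecule; no member has more than 10 non-hydrogen atoms. The reactant is an open-chain hydrazine with no formal charge. N7 carries a methyl group and H7, and N4 carries one hydrogen. N4 is joined to C6, a carbon with one hydrogen, a methyl group and the methylene carbon C3; C3 in turn carries a methyl group. In the reactant, H7 and C3 are separated by the chain of N7, N4 and C6. At the saddle point the reacting atoms form a ring of five atoms: C3, H7, N7, N4 and C6. C3, with its methyl group and with the former H7, ends up in ethane, an uncharged molecule. In the other product, N4-N7 rises to a double bond. There N4 bears a formal positive charge and keeps its hydrogen, while C6 bears a formal negative charge, its hydrogen and its methyl group, and N7 has no hydrogen left, only its methyl group beside the double bond. Both barriers are electronic energies in the gas phase, counted from the minimum at the reactant end of the path, on geometries from B3LYP-D3(BJ)/def2-SVP. This step's barrier reads 74.7 kcal/mol at M06-2X/def2-TZVP and 75.0 kcal/mol at ωB97M-V/def2-TZVP, a move by +0.3 kcal/mol. For that change the class's median is 0.0 kcal/mol over 57 steps computed alike; eight of ten lie between -0.5 kcal/mol and +0.4 kcal/mol; this step lies inside that span. The class's median move is small, 0.0 kcal/mol, so it is the allowance that counts; for a next step computed alike expect the barrier at ωB97M-V/def2-TZVP within 0.5 kcal/mol of its barrier at M06-2X/def2-TZVP plus the class's median: of the steps counted, eight of ten or more bear that out. Left as it stands, this step's 74.7 kcal/mol at M06-2X/def2-TZVP lies 0.3 kcal/mol from its barrier at ωB97M-V/def2-TZVP; adding the median gives 74.7 kcal/mol and leaves 0.3 kcal/mol: within the allowance. This step belongs to the 57 steps counted.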